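`C[C:5](=[O:8])/[CH:1]=[C:2](/C(F)(F)F)[CH3:7]>>C/[C:5]([OH:8])=[CH:1]/[C:2](C(F)(F)F)=[CH2:7]`

`C[C:5](=[O:8])/[CH:1]=[C:2](/c1ccc(C(F)(F)F)cc1)[CH3:7]>>C/[C:5]([OH:8])=[CH:1]/[C:2](c1ccc(C(F)(F)F)cc1)=[CH2:7]`

The two reactions drawn here belong to one class: read from left to right, each is a [1,5] sigmatropic shift of hydrogen from a methyl group, cis to the carbonyl group, to the oxygen of an enone or enal, giving a dienol.

The single change between the two structures is the group on C2: the trifluoromethyl member carries a trifluoromethyl group there, and the 4-(trifluoromethyl)phenyl member carries a benzene ring, bonded to C2 through one ring carbon, with a trifluoromethyl group on the ring carbon para to it. Each reactant is a methyl ketone: C5 is the carbonyl carbon, double-bonded to O8 and bearing a methyl group that takes no part in the shift; C5 is joined to C1, C1 is double-bonded to C2, and C2 holds the methyl carbon C7 with its hydrogen H7. H7 passes from C7 to O8: the H7-C7 bond breaks and the H7-O8 bond forms, in the same way in both reactions. Along the chain between them, C7-C2 rises to a double bond, C2-C1 drops to a single bond, C1-C5 rises to a double bond and C5-O8 drops to a single bond. The changed group stands directly on C2, an atom that neither gains nor loses a bond partner as drawn, and C2 is next to C7, the atom that loses H7. Each product is a dienol with a methylene end at C7, a hydroxyl group formed from O8 and H7 on C5, and the changed group still on C2.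

A barrier means, for both members, the height above the reactant at its lowest located minimum; all barriers here are electronic energies in the gas phase; the geometries come from B3LYP-D3(BJ)/def2-SVP for both levels; at 1.0 kcal/mol or less a gap counts as too close to call.

At B3LYP-D3(BJ)/def2-SVP the barrier is 29.3 kcal/mol for the trifluoromethyl member and 26.3 kcal/mol for the 4-(trifluoromethyl)phenyl member; between the two lies a gap of 3.0 kcal/mol, the 4-(trifluoromethyl)phenyl member being the lower.

At B3LYP-D3(BJ)/def2-TZVP, the trifluoromethyl member has a barrier of 30.1 kcal/mol and the 4-(trifluoromethyl)phenyl member one of 27.3 kcal/mol; the gap is 2.8 kcal/mol, and the lower barrier is the 4-(trifluoromethyl)phenyl member's.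

The change from B3LYP-D3(BJ)/def2-SVP to B3LYP-D3(BJ)/def2-TZVP moves the trifluoromethyl member's barrier by +0.8 kcal/mol and the 4-(trifluoromethyl)phenyl member's by +1.0 kcal/mol: the gap (the 4-(trifluoromethyl)phenyl member's barrier less the trifluoromethyl member's) goes from -3.0 kcal/mol to -2.8 kcal/mol and so moves by 0.2 kcal/mol.

Across 75 counted pairs of 67 reactions in this class, barriers move by 1.0 kcal/mol in the median, gaps by 0.2 kcal/mol, each taken without its sign; in eight of ten pairs the gap moves by 0.4 kcal/mol at most; counted over the 28 pairs whose gap is called at B3LYP-D3(BJ)/def2-SVP: the same order at B3LYP-D3(BJ)/def2-TZVP in 26, the other order in none, too close to call in 2; the count holds this pair too.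

With a further pair of the class in view, take the gap at B3LYP-D3(BJ)/def2-SVP as the estimate of the gap at B3LYP-D3(BJ)/def2-TZVP, usually to within 0.4 kcal/mol; against a gap's 0.2 kcal/mol, a barrier's own median move is 1.0 kcal/mol: twice as much or more; the 0.4 kcal/mol comes from the spread of the gaps' moves and holds nothing of the error of either level.

Worked on this pair: a move of 0.2 kcal/mol, within the 0.4 kcal/mol that eight of ten keep; the order of the two holds, with the 4-(trifluoromethyl)phenyl member the lower at B3LYP-D3(BJ)/def2-SVP as at B3LYP-D3(BJ)/def2-TZVP.

How often such an estimate holds was counted on some computed cases of the class; for further cases it may hold less often.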